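Which groups sit at the carbons that react? One of them carries a hydroxyl group and, next to it, a carbon bearing a methyl group and two further hydroxyl groups. The other carries a hydroxyl group and a hydrogen. The two carbons are bonded to each other and share one ring oxygen. The step as drawn is `CC(O)(O)[C:5]1([OH:7])[O:2][CH:8]1O>>CC(O)(O)[C:5](=[O:2])[CH:8](O)[OH:7]`. What is called its class here: steps of two public data sets, computed anew, whose bonds form, break and change in order between the same elements and in the same pattern as this one's.

What is the reactant, then? It is an epoxide: C5, O2 and C8 close a three-membered ring. C5 holds the hydroxyl oxygen O7 and the side carbon, so it has no hydrogen. C8 holds a hydrogen and an unlabelled hydroxyl group, whose bonds stay as drawn. The side carbon keeps its methyl group and both its hydroxyl groups on both sides of the arrow.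

Which bonds change? Four: one forms, two break, one changes its order. C5-O7 breaks and C8-O7 forms, a new bond: the hydroxyl group O7 passes from C5 to C8 with its hydrogen. C8-O2 breaks, so the epoxide opens. C5-O2 rises to a double bond.

What is new in the product? The product `CC(O)(O)[C:5](=[O:2])[CH:8](O)[OH:7]` has no ring. C5 is now the carbon of a ketone, and C8 bears two hydroxyl groups and its hydrogen.

What shape do the reacting atoms take at the saddle point? There C5, O2, C8 and O7 form a ring of four atoms.

Both barriers are electronic energies in the gas phase, counted from the minimum at the reactant end of the path, on geometries from B3LYP-D3(BJ)/def2-SVP. From B3LYP/def2-SVP to B3LYP-D3(BJ)/def2-SVP this step's barrier goes from 28.3 kcal/mol to 27.2 kcal/mol: by -1.1 kcal/mol. Over 112 steps of the class, computed alike, that change has a median of -0.7 kcal/mol; its middle eight tenths run from -1.5 kcal/mol to -0.1 kcal/mol: this step lies inside that span. A next step of this class computed alike: its barrier at B3LYP/def2-SVP plus the class's median, give or take 0.8 kcal/mol, is what to expect at B3LYP-D3(BJ)/def2-SVP: it held in eight of ten or more of these steps. On this step itself 28.3 kcal/mol with the median added gives 27.6 kcal/mol, 0.4 kcal/mol from the 27.2 kcal/mol at B3LYP-D3(BJ)/def2-SVP: within that allowance; with nothing added the two barriers lie 1.1 kcal/mol apart; this step is one of the 112 steps counted.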